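`C[C:9](=[S:5])[O:6][c:8]1ccc(C2CC2)cc1`

"If the cyclopropyl group on this molecule is swapped for a 3-cyanophenyl group, what happens to the barrier of the rearrangement?"

Start with what stays the same in both reactions. Each molecule has a central carbon, C9, that carries a methyl group, a double bond to S5 and a single bond to O6, and O6 is joined to the ring carbon C8. Here is the step, drawn for the cyclopropyl member: `C[C:9](=[S:5])[O:6][c:8]1ccc(C2CC2)cc1>>C[C:9]([S:5][c:8]1ccc(C2CC2)cc1)=[O:6]`. The ring moves from oxygen to sulfur in one step. C8-S5 forms and C8-O6 breaks, while O6-C9 rises to a double bond and C9-S5 drops to a single bond.

The partner molecule is `C[C:9](=[S:5])[O:6][c:8]1ccc(-c2cccc(C#N)c2)cc1`. Compare the two drawings and only one thing differs: the group on the ring carbon across from C8, three ring bonds away. In one molecule that group is a three-membered carbon ring. In the other it is a second benzene ring, with a cyano group at the meta position to the link. Neither group, nor the carbon that bears it, takes part in the bonds drawn as changing.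

Two questions are open, then. Does a change at that distance reach the barrier at all? And what do the bonds on C8 look like at each transition state?

Take the energies first: unless something else is named, an energy here is an electronic energy at ωB97M-V/def2-TZVP on geometries from B3LYP-D3(BJ)/def2-SVP in the gas phase and a barrier is counted from the reactant at its lowest located minimum. With that settled, look at the barrier itself: going from the cyclopropyl member to the 3-cyanophenyl member lowers the barrier in electronic energy above the reactant at its lowest located minimum at ωB97M-V/def2-TZVP//B3LYP-D3(BJ)/def2-SVP in the gas phase by 1.7 kcal/mol, from 44.9 kcal/mol to 43.2 kcal/mol.

Now go to the transition state of each member. For the bonds, bond orders are Wiberg bond orders in the IAO basis, at B3LYP-D3(BJ)/def2-SVP. The ring links the changed group to C8. The bonds to ask about are C8-O6, which breaks, and then C8-S5, which forms. How long is each in the two members, how much of its change has it made, and how evenly do the two change? Comparing the members, the two members are about the same in the C8-S5 distance, the C8-O6 distance, the mean share of their change in bond order that the two forming and breaking bonds have made and the synchronicity, all at the transition state.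

Which bond on C8 has come further in the cyclopropyl member? At the transition state of the cyclopropyl member, C8-O6 and C8-S5 are about equally far along. And where does the saddle point stand along the path? Here the transition state is central in both members.

Each step ends with the ring on S5, as in `CC(=O)Sc1ccc(C2CC2)cc1`, and the reaction energy in electronic energy between the reactant and the product, each at its lowest located minimum at ωB97M-V/def2-TZVP//B3LYP-D3(BJ)/def2-SVP in the gas phase for the cyclopropyl member, -12.4 kcal/mol, and that for the 3-cyanophenyl member, -12.1 kcal/mol, are about the same.

Back at the barriers, the barrier in electronic energy above the reactant at its lowest located minimum at B3LYP-D3(BJ)/def2-SVP in the gas phase for the 3-cyanophenyl member, 41.1 kcal/mol, is lower than that for the cyclopropyl member, 42.7 kcal/mol.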